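`COC(=O)[CH:6]=[N+:9]=[N-:2].CC(C)OC[C:5]#[CH:1]`

I have to make two bonds, C6-C5 and N2-C1, and this is the step as drawn: `COC(=O)[CH:6]=[N+:9]=[N-:2].CC(C)OC[C:5]#[CH:1]>>COC(=O)[C@H:6]1[N:9]=[N:2][CH:1]=[C:5]1COC(C)C`. Nothing has to be broken outright. C6-N9 drops to a single bond. C5-C1 goes from a triple bond to a double bond. N9-N2 is drawn double on both sides.

Now the atoms. In `COC(=O)[CH:6]=[N+:9]=[N-:2]`, C6 carries the ester group and one hydrogen, N9 is the central nitrogen with the formal plus charge, and N2 is the end nitrogen with the formal minus charge. In `[CH:1]#[C:5]COC(C)C`, C1 is the terminal alkyne carbon with its hydrogen, and C5 carries the methylene group that leads through the ether oxygen to the isopropyl group. I walk round the drawn product: C6 to N9, N9 to N2, N2 to C1, C1 to C5, C5 to C6. That is a ring of five atoms. C6 keeps its ester group and its hydrogen, and it is a stereocentre in `COC(=O)[C@H]1N=NC=C1COC(C)C`. The step drawn here, read from left to right, is a 1,3-dipolar cycloaddition of a diazo compound to an alkyne.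

I have the structures, and now I follow the path. Before any energy, I fix one convention: unless the sentence names something else, read every energy as electronic energy at B3LYP-D3(BJ)/def2-SVP in the gas phase and every barrier as measured from the complex of the two partners. For the bonds, by bond order is meant the Wiberg bond order in the IAO basis. The path has a single stage. How long are C6-C5 and N2-C1 on the way up to the transition state? Once 26% of the stretch of the path in which the bonds change lies behind, the electronic energy at B3LYP-D3(BJ)/def2-SVP in the gas phase has come to 20.4 kcal/mol above the complex of the two partners; C6-C5 measures 2.38 Å (bond order 0.19), N2-C1 measures 2.28 Å (0.21).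

Where does the transition state lie? 35% of the stretch of the path in which the bonds change lies before the transition state. How high does it stand? The calculation gives a barrier of 21.5 kcal/mol at B3LYP-D3(BJ)/def2-SVP in the gas phase, in electronic energy, above the complex of the two partners. Beside that stands a barrier of 24.2 kcal/mol at ωB97M-V/def2-TZVP//B3LYP-D3(BJ)/def2-SVP in the gas phase, in electronic energy, above the complex of the two partners. Is it early or late? Early or late is judged here by the bond orders: on average the two forming bonds have come 29% of their way at the transition state (early under 40%, late over 60%), which makes it early; the place on the way, in per cent of the stretch, is a second measure. At the transition state the reacting atoms form a ring of five atoms, with the carbonyl group on C6 s-trans: its oxygen lies on the side of its bond to C6 away from the double bond C6-N9.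

What do C6-C5 and N2-C1 measure beyond the transition state? Once 48% of the stretch of the path in which the bonds change lies behind, the electronic energy at B3LYP-D3(BJ)/def2-SVP in the gas phase has come to 18.9 kcal/mol above the complex of the two partners; C6-C5 measures 2.13 Å (bond order 0.47), N2-C1 measures 2.06 Å (0.50). At 48% of that stretch the path is not yet at its end: the energy there lies 58.4 kcal/mol above the minimum at the product end of the path. The whole step comes to a reaction energy of -39.5 kcal/mol at B3LYP-D3(BJ)/def2-SVP in the gas phase, in electronic energy, between the minima at the two ends of the path.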